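The bonds to be made and broken can be read straight off the labelled reaction, `C[C:7]1=[CH:3]C[CH:2]=[CH:6]1.N#C[C:8]#[CH:5]>>C[C:7]1=[CH:6][C@@H:2]2C[C@H:3]1[C:8](C#N)=[CH:5]2`. As drawn, from left to right, this step is a Diels-Alder reaction with an alkyne as the dienophile.

Two new carbon-carbon bonds have to be made: C3-C8 forms at one end of the alkyne, and C2-C5 forms at the other. No bond has to be broken outright; the remaining four changes are changes of bond order. The diene `C[C:7]1=[CH:3]C[CH:2]=[CH:6]1` is a five-membered carbon ring whose two double bonds are C3-C7 and C6-C2, joined to each other through the single bond C7-C6. A methylene group links C2 and C3, the two outer carbons of the diene. A methyl group sits on C7, one of the two inner carbons, while C6 bears a hydrogen. The dienophile `[CH:5]#[C:8]C#N` is a terminal alkyne: C5 bears a hydrogen, and C8 bears a cyano group.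

In the diene, C3-C7 drops to a single bond, C6-C2 drops to a single bond, and C7-C6 rises to a double bond. In the alkyne, C8-C5 drops to a double bond. At the saddle point, the reacting atoms C3, C8, C5, C2, C6 and C7 form a ring of six atoms. As drawn, the carbon with the cyano group, C8, bonds to C3, the neighbour of the carbon with the methyl group, C7.

The product `C[C:7]1=[CH:6][C@H:2]2[CH:5]=[C:8](C#N)[C@@H:3]1C2` is bicyclic. It has a new six-membered ring, and the methylene group now bridges C2 and C3, which have become bridgehead carbons.

Gas phase, electronic energies, barriers from the separated molecules; the geometries come from B3LYP-D3(BJ)/def2-SVP. 0.0 kcal/mol: by so much this step's barrier moves from M06-2X/def2-TZVP, 15.7 kcal/mol, to ωB97M-V/def2-TZVP, 15.7 kcal/mol. Its class, 78 steps computed alike, has a median of +0.1 kcal/mol for that change, with eight of ten from -0.5 kcal/mol to +0.7 kcal/mol: this step lies inside that span. Between M06-2X/def2-TZVP and ωB97M-V/def2-TZVP the class's median move is small, +0.1 kcal/mol: on a next step of this class computed alike it is the allowance that counts: 0.6 kcal/mol around the barrier at M06-2X/def2-TZVP with the median added, as in eight of ten or more of these steps. This step's own sum, 15.8 kcal/mol, misses its barrier at ωB97M-V/def2-TZVP by 0.1 kcal/mol: within the allowance.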